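Let us start with what the drawing shows. The diene `[CH2:7]=[CH:6][C:5](=[CH2:8])Cl` carries a chlorine on C5, an inner carbon, and its ends C7 and C8 are plain methylene groups. The other partner, `O=C1[CH:1]=[CH:9]CO1`, is a five-membered lactone whose ring double bond runs from C9 to C1; C1 sits next to the carbonyl carbon, C9 next to the ring methylene that leads to oxygen. In the product `O=C1OC[C@H:9]2[CH2:7][CH:6]=[C:5](Cl)[CH2:8][C@@H:1]12` two bonds are new: C7-C9 forms and C8-C1 forms. C6-C5 rises to a double bond, while C7-C6, C5-C8 and C9-C1 each drop to a single bond. The reacting atoms close a ring of six at the transition state, and the approach we look at is exo.

What would one say before any number? The forecaster reasoned that the carbonyl on C1 makes the lactone alkene electron-poor and that the chlorine leaves the diene roughly ordinary. It reasoned that this pairing of ends should cost nothing extra. The forecaster expected the usual barrier of such an addition, a bit lowered by the carbonyl and a bit raised by the diene having to reach its s-cis shape. For the reaction energy, the forecaster thought that trading two pi bonds for two sigma bonds would release much energy, and that lost conjugation would trim the release.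

Now we need a convention: the level is ωB97M-V/def2-TZVP//B3LYP-D3(BJ)/def2-SVP in the gas phase and the energies are given in electronic energy, unless something else is named; a barrier is counted from the separated molecules. On the height of the saddle point, the blind forecast of 21.0 kcal/mol for the barrier in electronic energy above the separated molecules at ωB97M-V/def2-TZVP//B3LYP-D3(BJ)/def2-SVP in the gas phase came out exactly right, which counts as a hit. The blind forecast of -36.0 kcal/mol for the reaction energy in electronic energy between the separate, relaxed molecules of the two sides at ωB97M-V/def2-TZVP//B3LYP-D3(BJ)/def2-SVP in the gas phase came out 8.7 kcal/mol too high.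

Next we walk through the kinds of energy. For zero-point energy, going from electronic energy to electronic energy with zero-point energy at B3LYP-D3(BJ)/def2-SVP in the gas phase raises the barrier, counted from the separated molecules, by 1.7 kcal/mol. The enthalpy of activation is the difference in enthalpy, thermal terms included, between the transition state and the starting molecules. We find a 22.0 kcal/mol barrier in enthalpy above the separated molecules at ωB97M-V/def2-TZVP//B3LYP-D3(BJ)/def2-SVP in the gas phase. Then comes a 35.7 kcal/mol barrier in free energy (harmonic, 1 atm) above the separated molecules at ωB97M-V/def2-TZVP//B3LYP-D3(BJ)/def2-SVP in the gas phase. With the other treatment of the low modes we write down a 36.2 kcal/mol barrier in free energy (low modes after Grimme, 1 atm) above the separated molecules at ωB97M-V/def2-TZVP//B3LYP-D3(BJ)/def2-SVP in the gas phase. Changing the standard state leaves us with a 33.8 kcal/mol barrier in free energy (harmonic, 1 M) above the separated molecules at ωB97M-V/def2-TZVP//B3LYP-D3(BJ)/def2-SVP in the gas phase.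

We keep the geometries and change the level: the barrier in electronic energy above the separated molecules in the gas phase, always with the saddle point and the minima on both sides as optimised at B3LYP-D3(BJ)/def2-SVP, comes to 14.7 kcal/mol at B3LYP-D3(BJ)/def2-SVP, 23.0 kcal/mol at B3LYP/6-31G(d), 13.1 kcal/mol at PBE0-D3(BJ)/def2-SVP, 15.5 kcal/mol at PBE0-D3(BJ)/def2-TZVP and 21.0 kcal/mol at ωB97M-V/def2-TZVP. Last, the medium: going from the gas phase to the SMD (solvation model based on density) continuum model of toluene at B3LYP-D3(BJ)/def2-SVP, in electronic energy, moves the barrier, counted from the separated molecules, by 0.3 kcal/mol, which counts as about the same, and going from the gas phase to the SMD (solvation model based on density) continuum model of acetonitrile at B3LYP-D3(BJ)/def2-SVP, in electronic energy, moves the barrier, counted from the separated molecules, by 0.1 kcal/mol, which counts as about the same.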